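Notes to self, starting with what sits at the reacting atoms in `C[CH:5]=[N+:6]=[N-:1].C/[N:2]=[CH:8]/CCC#N>>C[C@@H:5]1[N:6]=[N:1][N:2](C)[C@H:8]1CCC#N`. In the diazo partner, the carbon C5 carries a methyl group and one hydrogen. In the imine, C8 carries one hydrogen and a chain of two methylene carbons that ends in a cyano group, and N2 carries a methyl group. As drawn, from left to right, this step is a 1,3-dipolar cycloaddition of a diazo compound to an imine.

The diazo compound brings the linear run C5, N6, N1. C5 is double-bonded to N6, N6 has the formal plus charge, and the terminal N1 has the formal minus charge. The imine brings its carbon-nitrogen double bond, C8-N2, and no formal charge. Two bonds form: C5-C8 joins the diazo carbon to the imine carbon, and N1-N2 joins the terminal nitrogen to the imine nitrogen. C5-N6 drops to a single bond, and C8-N2 drops to a single bond. Nothing is lost from either molecule, and the cyano group at the end of the chain is drawn the same on both sides. The reacting atoms form a ring of five atoms at the saddle point.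

The product has a new five-membered ring of C5, N6, N1, N2 and C8, with a double bond between N6 and N1 and no formal charges. C5 now bears its methyl group, its hydrogen, N6 and C8. C8 bears its hydrogen, its chain, N2 and C5. N2 bears its methyl group, C8 and N1. C5 and C8 are both drawn as stereocentres.

Electronic energies in the gas phase, barriers from the separated molecules; both levels on geometries from B3LYP-D3(BJ)/def2-SVP. From M06-2X/def2-TZVP to ωB97M-V/def2-TZVP this step's barrier goes from 18.3 kcal/mol to 16.5 kcal/mol: by -1.8 kcal/mol. The class's own record, 46 steps computed alike: a median move of -1.7 kcal/mol, eight of ten from -2.4 kcal/mol to -0.9 kcal/mol: this step lies inside that span. Add the class's median to a barrier at M06-2X/def2-TZVP: in eight of ten or more of these steps the sum lay within 0.8 kcal/mol of the barrier at ωB97M-V/def2-TZVP; on a next step of the class allow for as much. On this step itself 18.3 kcal/mol with the median added gives 16.6 kcal/mol, 0.1 kcal/mol from the 16.5 kcal/mol at ωB97M-V/def2-TZVP: within that allowance; taken as it is, the barrier at M06-2X/def2-TZVP misses that at ωB97M-V/def2-TZVP by 1.8 kcal/mol; this step is itself among the 46 steps counted.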